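`CC(=O)[N-:1]/[N+:7](C)=[N:5]/C.C[C:6]#[CH:3]`

Which groups sit on the reacting atoms? Every member has a chain of three nitrogens, N1, N7 and N5. N7 carries a methyl group and a formal plus charge. N5 carries a methyl group, and N1 carries a formal minus charge and the group that varies. The partner is propyne, where C6 bears a methyl group and C3 bears a hydrogen.

Which bonds change? Two bonds form, N5-C3 and N1-C6, and the reacting atoms form a ring of five atoms at the transition state. N5-N7 drops to a single bond. C3-C6 is drawn triple in propyne and double in the product. The acetyl member shows the whole step: `CC(=O)[N-:1]/[N+:7](C)=[N:5]/C.C[C:6]#[CH:3]>>CC(=O)[N:1]1[N:7](C)[N:5](C)[CH:3]=[C:6]1C`.

What differs between the members? Only the group on N1, which stands directly on one of the two nitrogens that take up a new bond. The methyl member, `C/[N:5]=[N+:7](\C)[N-:1]C`, bears a plain methyl group there. The other three form a group of their own, each with a carbonyl carbon on N1. Behind that carbon the acetyl member, `C/N=[N+](\C)[N-]C(C)=O`, has a methyl group. The trifluoroacetyl member, `C/N=[N+](\C)[N-]C(=O)C(F)(F)F`, has a trifluoromethyl group, and the methoxycarbonyl member, `C/N=[N+](\C)[N-]C(=O)OC`, has a methoxy oxygen.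

What should the group on N1 do to the barrier? The forecaster reasoned that the filled orbital of the nitrogen chain would meet the empty orbital of the alkyne. The forecaster argued that a group draining N1 would lower that filled orbital and weaken this contact. The forecaster also thought that a carbonyl would take up the negative charge of N1 and make the chain costlier to bend. The barrier should therefore climb as the group on N1 becomes more withdrawing. The methyl member should have the lowest barrier, with no path for conjugation. The methoxycarbonyl member should come next, since its oxygen was thought to feed electron density back into the carbonyl. The acetyl member should stand above it, and the trifluoroacetyl member should have the highest barrier of all with its three fluorines.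

How high are the barriers? Unless something else is named, an energy here is an electronic energy at ωB97M-V/def2-TZVP on geometries from B3LYP-D3(BJ)/def2-SVP in the gas phase, and a barrier is counted from the separated molecules. The blind forecast that the barriers would rise in the order the methyl member, the methoxycarbonyl member, the acetyl member and the trifluoroacetyl member does not hold: in rising order of the barrier in electronic energy above the separated molecules at ωB97M-V/def2-TZVP//B3LYP-D3(BJ)/def2-SVP in the gas phase: the acetyl member, 11.9 kcal/mol, and the methoxycarbonyl member, 12.3 kcal/mol, and the trifluoroacetyl member, 12.7 kcal/mol, about the same; the methyl member, 20.4 kcal/mol. Across the series the calculation has a range of 8.5 kcal/mol between the lowest and the highest value of the barrier in electronic energy above the separated molecules at ωB97M-V/def2-TZVP//B3LYP-D3(BJ)/def2-SVP in the gas phase in the series. Beside that stands a range of 10.5 kcal/mol between the lowest and the highest value of the barrier in electronic energy above the separated molecules at B3LYP-D3(BJ)/def2-SVP in the gas phase in the series.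

Which other quantity changes from member to member? Take the reaction energy. In rising order of the reaction energy in electronic energy between the separate, relaxed molecules of the two sides at ωB97M-V/def2-TZVP//B3LYP-D3(BJ)/def2-SVP in the gas phase: the acetyl member, -64.2 kcal/mol; the methoxycarbonyl member, -62.3 kcal/mol, and the trifluoroacetyl member, -61.5 kcal/mol, about the same; the methyl member, -52.5 kcal/mol.

How far have the two new bonds come at the transition state? By bond order is meant the Wiberg bond order in the IAO basis, by charge the IAO charge, at B3LYP-D3(BJ)/def2-SVP. The transition state is early in all four members. For N1-C6, in rising order of the length of N1-C6 at the transition state: the methyl member, 2.22 Å; the acetyl member, 2.28 Å, and the methoxycarbonyl member, 2.28 Å, and the trifluoroacetyl member, 2.28 Å, about the same. For N5-C3 in the three carbonyl members, the optimised structures have an N5-C3 distance of 2.09 Å at the transition state of the acetyl member, an N5-C3 distance of 2.05 Å at the transition state of the trifluoroacetyl member and an N5-C3 distance of 2.09 Å at the transition state of the methoxycarbonyl member. Both new bonds of the methyl member stand side by side here: N5-C3 at the transition state of the methyl member, 2.08 Å, is shorter than N1-C6, 2.22 Å. At the transition state of the methyl member, N5-C3 and N1-C6 are about equally far along.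

And the charge on C6, the alkyne carbon bearing the methyl group? In rising order of the charge on C6 at the transition state: the methyl member, -0.04 e; the acetyl member, 0.01 e, and the methoxycarbonyl member, 0.01 e, and the trifluoroacetyl member, 0.02 e, about the same.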